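In `C/[N+:4]([CH2-:9])=[CH:1]/C#N.COC(=O)[CH:5]=[CH2:7]>>COC(=O)[C@H:5]1[C@@H:1](C#N)[N:4](C)[CH2:9][CH2:7]1` the bonds that have to be made are C1-C5 and C9-C7, and C5-C7 drops to a single bond. As drawn, from left to right, this step is a 1,3-dipolar cycloaddition of an azomethine ylide to an alkene. The reacting core of the ylide is the chain of C9, N4 and C1. C9 is a methylene end with two hydrogens and a formal negative charge. N4 carries the formal positive charge, a methyl group and a double bond to C1. C1 bears one hydrogen and the cyano group. The alkene brings two reacting carbons of its own. C5 bears one hydrogen and the ester group, a methyl ester joined to C5 through its carbonyl carbon. C7 is the terminal methylene, with two hydrogens and no substituent. The labels pair the ends of the two molecules: C1, the carbon with the cyano group, bonds to C5, the carbon with the ester group, and C9 bonds to C7, which links the two methylene carbons. What is new in the product is a five-membered ring of four carbons and one nitrogen, and the formal charges of the ylide are gone. C1 and C5 are now adjacent stereocentres, each with one hydrogen and its substituent, and N4 is a neutral tertiary amine nitrogen that has its methyl group and three single bonds. The transition state of this step has the exo shape, with the ester carbonyl group s-trans to the reacting C5-C7 double bond. Counted from the complex of the two partners: electronic energies, gas phase, geometries from B3LYP-D3(BJ)/def2-SVP throughout. From the separated molecules this step's barrier at M06-2X/def2-TZVP reads -1.6 kcal/mol: the minus sign means that the saddle point lies below them; they first bind to a complex 6.0 kcal/mol below them, and from that complex the barriers here are counted. This step's barrier is 4.4 kcal/mol at M06-2X/def2-TZVP and 4.4 kcal/mol at ωB97M-V/def2-TZVP: it moves by 0.0 kcal/mol. The class's own record, 308 steps computed alike: a median move of -0.3 kcal/mol, eight of ten from -0.6 kcal/mol to +0.2 kcal/mol: this step lies inside that span. The class's median move, -0.3 kcal/mol, is small: what counts on a next step of this class computed alike is the allowance: the barrier at M06-2X/def2-TZVP with the median added came within 0.5 kcal/mol of the barrier at ωB97M-V/def2-TZVP in eight of ten or more of these steps. For this step the sum is 4.1 kcal/mol and the barrier at ωB97M-V/def2-TZVP 4.4 kcal/mol: 0.3 kcal/mol apart, within the allowance; with nothing added the two barriers lie 0.0 kcal/mol apart; this step is one of the 308 steps counted.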